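How far does the barrier of a step like this one shift between two kinds of calculation, and what should I allow for on the next step of its kind?

Good question, and we start with the drawing: `NC(=O)C#[C:4][C:1]#[N:3]>>NC(=O)C#[C:4][N+:3]#[C-:1]` puts a cyano group on C4, and C4 is one end of a carbon-carbon triple bond whose other end bears the amide group. The steps classed with this one are steps that start from one molecule, taken from two public data sets and computed anew; they share one pattern of bonds with it: a carbon-nitrogen bond forms and a carbon-carbon bond breaks. Of a structure only the changing bonds, and which of them have an atom in common, decide on membership; 10 non-hydrogen atoms is the largest member's size.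

The reactant is an open chain of amide group, alkyne and cyano group in a row. None of C4, C1 and N3 bears a hydrogen. C1 is the nitrile carbon, with its single bond to C4 and its triple bond to N3, and N3 is the end of the chain, uncharged as drawn. Between the two structures the C4-C1 bond breaks and the new C4-N3 bond forms. At the saddle point C4, C1 and N3 form a ring of three atoms. The product is the isocyanide: C4 now bears N3, N3 carries a positive formal charge, and C1, now the end of the chain, carries a negative one.

Electronic energies in the gas phase, barriers from the minimum at the reactant end of the path; both levels on geometries from B3LYP-D3(BJ)/def2-SVP. The barrier of this step: 62.0 kcal/mol at M06-2X/def2-TZVP; 61.8 kcal/mol at ωB97M-V/def2-TZVP; the move, -0.2 kcal/mol. Over 297 steps of the class, computed alike, that change has a median of -0.6 kcal/mol; its middle eight tenths run from -1.4 kcal/mol to +2.3 kcal/mol: this step lies inside that span. A median move of -0.6 kcal/mol is less than the scatter around it: the allowance counts for more than the median; the barrier at ωB97M-V/def2-TZVP of a next step computed alike is estimated by its barrier at M06-2X/def2-TZVP with the class's median added, give or take 2.9 kcal/mol: eight of ten or more of the counted steps lay inside. If nothing is added, this step's barrier at M06-2X/def2-TZVP is 0.2 kcal/mol off the one at ωB97M-V/def2-TZVP; the class's median added gives a sum of 61.4 kcal/mol, 0.4 kcal/mol away: within the allowance; here the barrier at M06-2X/def2-TZVP taken as it is lies nearer than the sum. This step is itself among the 297 steps counted.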